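On the left of `c1ccc([C:2]2=[N:1][C@H:5](c3ccoc3)[CH2:3]2)cc1>>c1ccc([C:2](/[N:1]=[CH:5]/c2ccoc2)=[CH2:3])cc1`, a phenyl group sits on C2 and a furan ring sits on C5, which also carries one hydrogen. C3 is a methylene carbon bonded to both C2 and C5, and N1 links C5 to C2 through a drawn double bond to C2. On the right, the phenyl group still stands on C2 and the furan ring still stands on C5, while C3 is now a methylene end.

Which bonds have to change to get from one drawing to the other? C3-C5 breaks. C3-C2 rises to a double bond, N1-C5 rises to a double bond, and C2-N1 drops to a single bond. As drawn, from left to right, this step is a four-electron ring opening of a 1-azetine.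

Where do the structures behind the energies come from? The saddle point and the minima on both sides were optimised at B3LYP-D3(BJ)/def2-SVP. The two further levels, M06-2X/def2-TZVP and ωB97M-V/def2-TZVP, are single points on those geometries. Three things remain open: what each further level does to the barrier, how high the barrier is at each level, and what the two sides of the step are worth in energy.

The energies need a common footing: what follows is electronic energy at B3LYP-D3(BJ)/def2-SVP in the gas phase wherever nothing else is named, with each barrier counted from the reactant at its lowest located minimum.

What does M06-2X/def2-TZVP do to the barrier of this saddle point? In electronic energy in the gas phase, the change from B3LYP-D3(BJ)/def2-SVP to M06-2X/def2-TZVP//B3LYP-D3(BJ)/def2-SVP raises the barrier, counted from the reactant at its lowest located minimum, by 3.3 kcal/mol.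

And ωB97M-V/def2-TZVP, on the same structures? In electronic energy in the gas phase, the change from B3LYP-D3(BJ)/def2-SVP to ωB97M-V/def2-TZVP//B3LYP-D3(BJ)/def2-SVP raises the barrier, counted from the reactant at its lowest located minimum, by 4.2 kcal/mol.

How high, then, is the barrier itself at each of the three levels? With the saddle point and the minima on both sides kept as optimised at B3LYP-D3(BJ)/def2-SVP, the barrier in electronic energy above the reactant at its lowest located minimum in the gas phase comes to 27.1 kcal/mol at B3LYP-D3(BJ)/def2-SVP, 30.4 kcal/mol at M06-2X/def2-TZVP and 31.3 kcal/mol at ωB97M-V/def2-TZVP.

What separates the ring on the left from the open chain on the right? The step comes with a -7.5 kcal/mol reaction energy in electronic energy between the separate, relaxed molecules of the two sides at B3LYP-D3(BJ)/def2-SVP in the gas phase. Next stands a -3.8 kcal/mol reaction energy in electronic energy between the separate, relaxed molecules of the two sides at M06-2X/def2-TZVP//B3LYP-D3(BJ)/def2-SVP in the gas phase. Then comes a -1.8 kcal/mol reaction energy in electronic energy between the separate, relaxed molecules of the two sides at ωB97M-V/def2-TZVP//B3LYP-D3(BJ)/def2-SVP in the gas phase.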